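`C[C:1](=[S:2])[O:5][c:7]1ccc(-c2ccco2)cc1`

At the reacting atoms of this step stand a methyl group on C1, a sulfur atom S2 doubly bonded to the same carbon, and, on O5, a benzene ring joined through its carbon C7. The reaction as drawn is `C[C:1](=[S:2])[O:5][c:7]1ccc(-c2ccco2)cc1>>C[C:1]([S:2][c:7]1ccc(-c2ccco2)cc1)=[O:5]`. The step drawn here, read from left to right, is a 1,3 shift of an aryl group from oxygen to sulfur in O-aryl thiono compounds. The reactant, `C[C:1](=[S:2])[O:5][c:7]1ccc(-c2ccco2)cc1`, is a thioacetate ester whose oxygen O5 links C1 to the aromatic carbon C7, while S2 is terminal, with C1 as its one neighbour. The product, `C[C:1](=[O:5])[S:2][c:7]1ccc(-c2ccco2)cc1`, is an isomer of it, again a thioacetate ester, in which S2 links C1 to C7 and O5 is terminal, with C1 as its one neighbour. On the product side the new bond is C7-S2, and C7-O5 is gone. O5-C1 rises to a double bond, and C1-S2 drops to a single bond. C7 is a ring carbon with no hydrogen, flanked by two ring carbons that each bear one hydrogen. A furan ring stands on the benzene ring at the carbon opposite C7, attached through the furan carbon next to its ring oxygen. Neither side carries a formal charge. The two levels differ in how the energy is computed, not in the structures: the geometries are those of B3LYP-D3(BJ)/def2-SVP; all energies are electronic energies in the gas phase; each reaction energy is taken between the reactant and the product, each at its lowest located minimum. This step's reaction energy reads -11.3 kcal/mol at B3LYP-D3(BJ)/def2-SVP and -12.3 kcal/mol at ωB97M-V/def2-TZVP; that is a shift of -1.0 kcal/mol. Among the 253 steps counted for this class, the median shift is -1.4 kcal/mol and eight of ten fall between -1.9 kcal/mol and -1.0 kcal/mol; among those counted, this step lies at the upper end of that span. Given a further step of the class, its reaction energy at B3LYP-D3(BJ)/def2-SVP less 1.4 kcal/mol stands for the one at ωB97M-V/def2-TZVP, allowing 0.5 kcal/mol, as far as that span reaches from the median; that margin is on the change of level alone. For this step the rule yields -11.3 kcal/mol less 1.4 kcal/mol, that is -12.7 kcal/mol; at ωB97M-V/def2-TZVP the calculation gives -12.3 kcal/mol, a gap of 0.4 kcal/mol, inside the margin; taken over unchanged, the value at B3LYP-D3(BJ)/def2-SVP would lie 1.0 kcal/mol from the one at ωB97M-V/def2-TZVP.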